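`CC[C-:10]([N+:4](C)=[CH2:8])[CH:3]=[C:5](C)[CH3:2]>>CC/[C:10]([N:4](C)[CH3:8])=[CH:3]/[C:5](C)=[CH2:2]`

`CC(C)[C-:10]([N+:4](C)=[CH2:8])[CH:3]=[C:5](C)[CH3:2]>>CC(C)/[C:10]([N:4](C)[CH3:8])=[CH:3]/[C:5](C)=[CH2:2]`

One class holds both reactions shown: taken from left to right as drawn, either one is a [1,6] shift of hydrogen from a methyl group, cis to the dipole on the far carbon of the vinyl group, to the methylene end of a vinyl azomethine ylide, giving an N-methyl-1-aminodiene.

The same named atoms and the same changes of bonds serve both the ethyl member and the isopropyl member. On the left-hand side of each stands one molecule with two opposite formal charges on neighbouring atoms. N4 is positive and double-bonded to the methylene carbon C8. C10 is negative and bonded to N4 and to C3, and C3 is double-bonded to C5, which carries the methyl carbon C2 with its hydrogen H2. On the right-hand side of each stands an uncharged aminodiene. The bond H2-C8 is new there, and the bond H2-C2 is gone. C2-C5 rises to a double bond, and so does C3-C10. C5-C3 drops to a single bond, and so does N4-C8. C8 is now a methyl group on N4, and the formal charges on N4 and C10 are gone. The one group that differs is the substituent on C10: ethyl in the ethyl member, isopropyl in the isopropyl member. On both sides it stands directly on C10, an atom whose bond to C3 changes, and next to C3 and N4. It is bonded to neither C2 nor C8, the two carbons that hold H2 on the two sides.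

The reaction energies compared come from the single level B3LYP-D3(BJ)/def2-SVP, for the gas phase; both reaction energies are defined alike: the difference between the reactant and the product, each at its lowest located minimum, with the left-hand side subtracted; neither kind of energy has structures of its own: structures and harmonic frequencies are those of B3LYP-D3(BJ)/def2-SVP; lower means further towards the negative; at 1.0 kcal/mol or less apart, two reaction energies are too close to call; each free energy is that of ideal gases at 1 atm and 298.15 K.

Taken in electronic energy, the reaction energy is -20.5 kcal/mol in the ethyl member's case and -21.0 kcal/mol in the isopropyl member's, 0.5 kcal/mol from each other: no lower member is named.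

In free energy the reaction energy of the ethyl member is -20.4 kcal/mol and that of the isopropyl member -21.6 kcal/mol; the difference comes to 1.2 kcal/mol, and the lower value belongs to the isopropyl member.

The difference, the isopropyl member's reaction energy less the ethyl member's, is itself a reaction energy: that of a formal exchange, the isopropyl member's reaction run forwards and the ethyl member's run backwards.

On going from electronic energy to free energy the reaction energy of the ethyl member shifts by +0.1 kcal/mol, the one of the isopropyl member by -0.6 kcal/mol; the difference reads -0.5 kcal/mol in electronic energy and -1.2 kcal/mol in free energy and so changes by 0.7 kcal/mol.

From 63 reactions of this class 58 pairs were formed and counted: by size, reaction energies shift by 1.4 kcal/mol in the median and differences change by 0.4 kcal/mol; eight in ten differences change by no more than 1.4 kcal/mol; a lower member is named in electronic energy in 51 pairs; in free energy that member stays lower in 48, gives way in none, and the call is too close in 3; the pairs counted for the class include this pair.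

If a pair is a new one of this class, the difference in electronic energy serves as the estimate in free energy, to within 1.4 kcal/mol eight times out of ten; the ranking is kept in 48 of 51 ranked pairs; one reaction energy alone shifts by 1.4 kcal/mol in the median, at least double the 0.4 kcal/mol of a difference; the accuracy of the harmonic treatment is not what these counts test.

This pair's own difference changes by 0.7 kcal/mol between the two settings, within the rule's 1.4 kcal/mol; and a ranking is possible in free energy (the isopropyl member lower) but not in electronic energy.

How often such an estimate holds was counted on some computed cases of the class; for further cases it may hold less often.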